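The cyclopentyl member: `C[C:10](=[O:9])[C:1](C1CCCC1)=[C:6]=[O:5].C[C:8]#[CH:3]>>C[c:10]1[o:9][c:8](C)[cH:3][c:6](=[O:5])[c:1]1C1CCCC1`

The dimethoxymethyl member: `COC(OC)[C:1](=[C:6]=[O:5])[C:10](C)=[O:9].C[C:8]#[CH:3]>>COC(OC)[c:1]1[c:6](=[O:5])[cH:3][c:8](C)[o:9][c:10]1C`

Each of the two reactions drawn here, read from left to right, is a [4+2] cycloaddition of an alpha-oxoketene with an alkyne to a 4H-pyran-4-one.

Same in both: the alkyne, with a methyl group on C8 and a hydrogen on C3, and the reacting frame of the alpha-oxoketene. In that frame the carbonyl carbon C10 carries O9 and a methyl group and is bonded to C1. C1 is doubly bonded to the ketene carbon C6, which carries O5. The chain O9, C10, C1, C6 is the four-atom part of the cycloaddition; C8 and C3 are the two-atom part. Two bonds form: O9-C8 and C6-C3. Nothing is drawn as breaking. The rest is a reshuffle of bond orders: O9-C10 drops to a single bond, C1-C6 drops to a single bond, C10-C1 rises to a double bond, and C8-C3 goes from a triple to a double bond. The one change between members is the group on C1: a cyclopentyl ring joined through one of its carbons in the cyclopentyl member, a carbon bearing two methoxy groups and a hydrogen in the dimethoxymethyl member. C1 forms neither new bond itself; it stands in the closing ring, directly next to C6, one end of C6-C3. Each product is a six-membered pyranone ring. Its ring atoms are O9, C10, C1, C6, C3 and C8, with O5 on C6 as the carbonyl oxygen, methyl groups on C10 and C8, a hydrogen on C3, and the varied group on C1.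

Both members' barriers are counted from the separated molecules; electronic energy and the level B3LYP-D3(BJ)/def2-SVP apply to every barrier here; which barrier is the lower is said only for gaps over 1.0 kcal/mol; both media use one set of geometries, optimised in the gas phase. In the gas phase, the cyclopentyl member has a barrier of 16.3 kcal/mol and the dimethoxymethyl member one of 13.7 kcal/mol; the dimethoxymethyl member's is the lower by 2.6 kcal/mol. In a conductor-like polarizable continuum model of acetonitrile the barrier is 18.1 kcal/mol for the cyclopentyl member and 15.8 kcal/mol for the dimethoxymethyl member; the dimethoxymethyl member's is the lower by 2.3 kcal/mol. With the change of medium the cyclopentyl member's barrier moves by +1.8 kcal/mol and the dimethoxymethyl member's by +2.1 kcal/mol; the dimethoxymethyl member's barrier less the cyclopentyl member's makes a gap of -2.6 kcal/mol before the change and of -2.3 kcal/mol after, a move of 0.3 kcal/mol. Among 299 counted pairs that 216 reactions of the class form, 2.6 kcal/mol is the median size of a barrier's move and 0.4 kcal/mol that of a gap's; eight of ten gaps move by 0.7 kcal/mol or less; counted over the 196 pairs whose gap is called in the gas phase: the same order in the conductor-like model of acetonitrile in 170, the other order in 2, too close to call in 24; this pair is one of those counted. If a further pair of this class is in question, the gap in the conductor-like model of acetonitrile is estimated as the gap in the gas phase, plus or minus 0.7 kcal/mol in eight cases of ten; against a gap's 0.4 kcal/mol, a barrier's own median move is 2.6 kcal/mol: twice as much or more; none of these numbers says how accurate the continuum model is. For this pair the gap's move is 0.3 kcal/mol: within the 0.7 kcal/mol that covers eight cases of ten; the order of the two holds, with the dimethoxymethyl member the lower in the gas phase as in the conductor-like model of acetonitrile.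

How often such an estimate holds was counted on some computed cases of the class; for further cases it may hold less often.

B3LYP-D3(BJ)/def2-SVP puts the gas-phase barriers too low: on the same geometries ωB97M-V/def2-TZVP gives 22.8 kcal/mol for the cyclopentyl member and 20.8 kcal/mol for the dimethoxymethyl member.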